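Start with the drawing: `CO[C:7]([CH:4]=[CH2:3])=[CH2:6].O=C1CC[CH:8]=[C:2]1Br>>CO[C:7]1=[CH:4][CH2:3][C@:2]2(Br)C(=O)CC[C@@H:8]2[CH2:6]1`. C7 carries the methoxy group and has C6 and C4 as neighbours. C2 carries the bromine and stands next to the ketone carbon of the five-membered ring. C8 is its partner across the ring's double bond.

The step drawn here, read from left to right, is a Diels-Alder reaction.

Which bonds change? C3-C2 forms, C6-C8 forms, and a six-membered ring closes. C4-C7 rises to a double bond. C3-C4 drops to a single bond, C7-C6 drops to a single bond, and C2-C8 drops to a single bond.

How high should the barrier be? The forecaster reasoned that the methoxy group would make C6 the most electron-rich carbon. It reasoned that the ketone would make C8 the most electron-poor one. The forecaster concluded that this pairing would lower the barrier. A quaternary carbon bearing bromine and a bicyclic frame should push it back up.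

And the energy released? The forecaster reasoned that trading two pi bonds for two new single bonds would pay strongly. Fusing the two rings at the bromine-bearing carbon should take some of that back. Losing the conjugation between the ring double bond and the carbonyl should do the same.

Now to the calculation. Unless something else is named, an energy here is an electronic energy at ωB97M-V/def2-TZVP on geometries from B3LYP-D3(BJ)/def2-SVP in the gas phase and a barrier is counted from the separated molecules. The calculation gives a barrier of 21.5 kcal/mol at ωB97M-V/def2-TZVP//B3LYP-D3(BJ)/def2-SVP in the gas phase, in electronic energy, above the separated molecules. The blind forecast of 21.0 kcal/mol for the barrier in electronic energy above the separated molecules at ωB97M-V/def2-TZVP//B3LYP-D3(BJ)/def2-SVP in the gas phase turned out 0.5 kcal/mol too low, which counts as a hit.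

Where else can you start the count? The same saddle point has a barrier of 22.8 kcal/mol at ωB97M-V/def2-TZVP//B3LYP-D3(BJ)/def2-SVP in the gas phase, in electronic energy, above the complex of the two partners. Counted from the complex of the two partners the barrier in electronic energy at B3LYP-D3(BJ)/def2-SVP in the gas phase is 3.2 kcal/mol higher than counted from the separated molecules. Keep basis-set superposition in mind: with a double-zeta basis, partners that sit close use each other's basis functions, so the complex and the saddle point both come out a few kcal/mol too low relative to the separated molecules.

Now keep the structures and change the method. What do you see? Level after level on the same structures (the saddle point and the minima on both sides, from B3LYP-D3(BJ)/def2-SVP), the barrier in electronic energy above the separated molecules in the gas phase reads 13.7 kcal/mol at B3LYP-D3(BJ)/def2-SVP, 25.2 kcal/mol at B3LYP/6-31G(d), 17.4 kcal/mol at B3LYP-D3(BJ)/def2-TZVP and 21.5 kcal/mol at ωB97M-V/def2-TZVP. Take the two shifts in turn. Set against B3LYP-D3(BJ)/def2-SVP, B3LYP/6-31G(d)//B3LYP-D3(BJ)/def2-SVP raises the barrier, counted from the separated molecules, by 11.5 kcal/mol; both barriers are in electronic energy in the gas phase. Set against B3LYP-D3(BJ)/def2-SVP, B3LYP-D3(BJ)/def2-TZVP//B3LYP-D3(BJ)/def2-SVP raises the barrier, counted from the separated molecules, by 3.7 kcal/mol; both barriers are in electronic energy in the gas phase.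

Where does the step lead? It has a reaction energy of -44.8 kcal/mol at ωB97M-V/def2-TZVP//B3LYP-D3(BJ)/def2-SVP in the gas phase, in electronic energy, between the separate, relaxed molecules of the two sides. The blind forecast of -33.0 kcal/mol for the reaction energy in electronic energy between the separate, relaxed molecules of the two sides at ωB97M-V/def2-TZVP//B3LYP-D3(BJ)/def2-SVP in the gas phase turned out 11.8 kcal/mol too high. The path shows a reaction energy of -43.4 kcal/mol at ωB97M-V/def2-TZVP//B3LYP-D3(BJ)/def2-SVP in the gas phase, in electronic energy, between the minima at the two ends of the path. The geometry's own method gives a reaction energy of -41.2 kcal/mol at B3LYP-D3(BJ)/def2-SVP in the gas phase, in electronic energy, between the minima at the two ends of the path.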